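`CO[C:4]1=[CH:9][C:5](=O)[C@@H:2]1CC#N`

Let me read what is drawn before I think about energies. The ring has four atoms: C2, C4, C5 and C9. C4 carries the methoxy group. C2 carries the cyanomethyl group and one hydrogen. C5 is the ring carbonyl carbon, and C9 is its neighbour with one hydrogen. C4 and C9 share the ring double bond. I write the step down: `CO[C:4]1=[CH:9][C:5](=O)[C@@H:2]1CC#N>>CO/[C:4]([CH:9]=[C:5]=O)=[CH:2]/CC#N`.

As drawn, from left to right, this step is an electrocyclic ring opening of a cyclobutenone to a vinylketene.

I follow the bonds one at a time. C5-C2 breaks. C5-C9 rises to a double bond. C4-C2 rises to a double bond. C9-C4 drops to a single bond. That fixes the change, and now I need its cost.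

The forecaster reasoned that the methoxy group on C4 would stay conjugated throughout. It expected that group to help the delocalised open form somewhat more than the four-membered ring. That should trim both the barrier and the cost of opening a little. The forecaster assumed that the cyanomethyl group would be a spectator. The forecaster reasoned that relief of the ring would be roughly cancelled by the cost of turning a conjugated carbonyl into a cumulated ketene. It expected the opening to end slightly uphill. The forecaster judged that stretching C5-C2 would be only partly repaid by developing conjugation. It expected the barrier to come from that stretching, trimmed slightly by the donor.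

Now I fix my terms: barriers are counted from the reactant at its lowest located minimum; unless something else is named they are given in electronic energy, in the gas phase, at ωB97M-V/def2-TZVP//B3LYP-D3(BJ)/def2-SVP. How high is the climb? The calculation arrives at a 30.3 kcal/mol barrier in electronic energy above the reactant at its lowest located minimum at ωB97M-V/def2-TZVP//B3LYP-D3(BJ)/def2-SVP in the gas phase.

The blind forecast of 29.0 kcal/mol for the barrier in electronic energy above the reactant at its lowest located minimum at ωB97M-V/def2-TZVP//B3LYP-D3(BJ)/def2-SVP in the gas phase was 1.3 kcal/mol too low, which counts as a hit.

I keep the same structures and change only the level. The barrier in electronic energy above the reactant at its lowest located minimum in the gas phase, always with the saddle point and the minima on both sides as optimised at B3LYP-D3(BJ)/def2-SVP, comes to 27.2 kcal/mol at B3LYP-D3(BJ)/def2-SVP, 31.0 kcal/mol at M06-2X/6-31G(d), 30.6 kcal/mol at PBE0-D3(BJ)/def2-SVP and 30.3 kcal/mol at ωB97M-V/def2-TZVP. Next, in electronic energy in the gas phase, the change from B3LYP-D3(BJ)/def2-SVP to M06-2X/6-31G(d)//B3LYP-D3(BJ)/def2-SVP raises the barrier, counted from the reactant at its lowest located minimum, by 3.8 kcal/mol. Likewise, in electronic energy in the gas phase, the change from B3LYP-D3(BJ)/def2-SVP to PBE0-D3(BJ)/def2-SVP//B3LYP-D3(BJ)/def2-SVP raises the barrier, counted from the reactant at its lowest located minimum, by 3.4 kcal/mol.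

Where does the step lead? I arrive at a reaction energy in electronic energy between the minima at the two ends of the path at ωB97M-V/def2-TZVP//B3LYP-D3(BJ)/def2-SVP in the gas phase that comes to 9.9 kcal/mol. I also note a reaction energy in electronic energy between the minima at the two ends of the path at B3LYP-D3(BJ)/def2-SVP in the gas phase that comes to 8.2 kcal/mol. Then comes a reaction energy in electronic energy between the separate, relaxed molecules of the two sides at ωB97M-V/def2-TZVP//B3LYP-D3(BJ)/def2-SVP in the gas phase that comes to 4.4 kcal/mol.

The blind forecast of 3.0 kcal/mol for the reaction energy in electronic energy between the separate, relaxed molecules of the two sides at ωB97M-V/def2-TZVP//B3LYP-D3(BJ)/def2-SVP in the gas phase was 1.4 kcal/mol too low, which counts as a hit.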